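The forecaster could see the two drawn sides of the step, the list of bonds that change, and the level and medium; it saw no number of the calculation. The step is `C[CH:6](CC(N)[C:9](O)=[O:1])[NH:4][CH3:3]>>C[CH:6]1CC(N)[C:9]1(O)[OH:1].[NH:4]=[CH2:3]`. The reactant `[CH3:3][NH:4][CH:6](C)CC(N)[C:9](=[O:1])O` is one open chain. On the product side stand two molecules, `C[CH:6]1CC(N)[C:9]1(O)[OH:1]` and `[CH2:3]=[NH:4]`. Read off the drawings, C6-C9 forms and closes a ring of four carbon atoms, O1-H3 forms, C6-N4 breaks and C3-H3 breaks. The reacting atoms C3, N4, C6, C9, O1 and H3 make up a ring of six atoms at the transition state.

The forecaster reasoned that the groups on the reacting atoms would mostly work against the step. It thought that the bond from nitrogen to C6 would be costly to cut, since the carbon that is left should find little support in its one methyl group. The forecaster judged that the move of H3 over six atoms should be feasible, but it expected the closing of the small ring to burden the transition state. The forecaster argued that the loss of the carbon-oxygen double bond should put the product side above the reactant, and it expected a tight and costly saddle point. On the geometry, the forecaster expected the bond from C3 to H3 to be well stretched. It reasoned that the distance between C6 and C9 would remain long, because the making of the carbon-carbon bond should come behind the hydrogen transfer and the departure of nitrogen. The forecaster assumed that making and breaking would be roughly in balance, so that the transition state should be central.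

Now the geometry of the saddle point. The calculation gives 2.34 Å for C6-C9 and 1.19 Å for O1-H3 and 2.30 Å for C6-N4 and 1.40 Å for C3-H3 at the transition state. On what the electronic measures mean: the charges are IAO charges and the bond orders are of Wiberg's kind, in the IAO basis, at B3LYP-D3(BJ)/def2-SVP on the data set's geometries. For the two forming bonds, the bond order of C6-C9 at the transition state, 0.34, is smaller than that of O1-H3, 0.47. For the two breaking bonds, the bond order of C6-N4 at the transition state, 0.39, and that of C3-H3, 0.37, are about the same. On the two bonds at C6: at the transition state, C6-N4 is further along than C6-C9. On the hydrogen's old bond and the ring closure: at the transition state, C3-H3 is further along than C6-C9. Over all four, the four forming and breaking bonds have made 53% of their change in bond order on average at the transition state.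

The question that remains is how high the saddle point stands. On the convention: what follows is electronic energy at B3LYP-D3/TZVP in the gas phase wherever nothing else is named, with each barrier counted from the reactant as the data set optimised it on its own. The RGD1 data set reports no path followed from this saddle point at a DFT level; it assigned the saddle point to this reaction with a trained classifier; the energies, at B3LYP-D3/TZVP, are the set's own, and the bond orders and charges are ours, at B3LYP-D3(BJ)/def2-SVP on the set's geometries. The calculation gives a 107.1 kcal/mol barrier in electronic energy at B3LYP-D3/TZVP in the gas phase (above the reactant as the data set optimised it on its own). For the two sides it gives a reaction energy in electronic energy at B3LYP-D3/TZVP in the gas phase (between the molecules of the two sides, each as the data set optimised it on its own) that comes to 45.6 kcal/mol. For the way back it gives a reverse barrier in electronic energy at B3LYP-D3/TZVP in the gas phase (above the separate products, each as the data set optimised it on its own) that comes to 61.5 kcal/mol.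

The verdicts come item by item. On the barrier: the blind forecast of 75.0 kcal/mol for the barrier in electronic energy at B3LYP-D3/TZVP in the gas phase (above the reactant as the data set optimised it on its own) was 32.1 kcal/mol too low. On the ring-closing distance: the blind forecast of 2.15 Å for C6-C9 at the transition state was 0.19 Å too short. On the stretched bond to hydrogen: the forecast of 1.45 Å for C3-H3 was 0.05 Å too long, which counts as a hit. On the position of the saddle point: the blind forecast that the transition state would be central holds: the saddle point is central.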